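Which bonds have to be made and broken in `[N-:2]=[N+:5]=[O:3].COC(=O)CC[C:7]#[CH:6]>>COC(=O)CC[c:7]1[o:3][n:5][n:2][cH:6]1`?

The step drawn here, read from left to right, is a 1,3-dipolar cycloaddition of nitrous oxide to an alkyne.

Two bonds have to be made, O3-C7 and N2-C6, and the drawing marks none as broken. Nitrous oxide is a chain of three atoms, N2, N5 and O3, with N5 in the middle. It is drawn with a double bond on each side of N5, a negative formal charge on N2 and a positive formal charge on N5. The other molecule is a terminal alkyne. Its triple bond lies between C6, which carries a hydrogen, and C7, which carries a chain of two methylene groups ending in the methyl ester group. The product is a five-membered ring of O3, N5, N2, C6 and C7, drawn with no formal charges. In that product O3-N5 drops to a single bond, and C7-C6, a triple bond in the alkyne, is a bond of the ring.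

Every structure stays as optimised in the gas phase; a solvent model changes the energy alone; the barriers told here are electronic energies, all at B3LYP-D3(BJ)/def2-SVP; as its zero a barrier has the separated molecules. From the gas phase to a conductor-like polarizable continuum model of toluene this step's barrier goes from 22.9 kcal/mol to 23.7 kcal/mol; the shift with the change of medium is +0.8 kcal/mol. Among the steps counted for the class, 99 in all, the median shift of the barrier is +1.0 kcal/mol; eight of ten lie between +0.8 kcal/mol and +1.3 kcal/mol; this step, itself counted, lies at the lower edge of that span. With a further step of the class in view, its barrier in the gas phase plus 1.0 kcal/mol stands for the one in the conductor-like model of toluene, the margin being 0.3 kcal/mol (so far does the span reach from its median); the margin speaks of the shift alone and leaves open whether the continuum model is right. Carried out on this step, the rule gives 22.9 kcal/mol plus 1.0 kcal/mol, that is 23.9 kcal/mol, beside 23.7 kcal/mol computed in the conductor-like model of toluene, and that leaves 0.2 kcal/mol, inside the margin; without the 1.0 kcal/mol of the rule the gap is 0.8 kcal/mol.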